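`C1COC([C:2]#[N+:7][S-:4])O1.Fc1cccc([CH:1]=[O:5])c1`

No bond has to be broken outright here, and two have to be made, C2-C1 and S4-O5: `C1COC([C:2]#[N+:7][S-:4])O1.Fc1cccc([CH:1]=[O:5])c1>>Fc1cccc([C@H:1]2[C:2](C3OCCO3)=[N:7][S:4][O:5]2)c1`. As drawn, from left to right, this step is a 1,3-dipolar cycloaddition of a nitrile sulfide to a carbonyl group. This way round is one of two ways in which these two partners could add; calculation alone does not settle which way such partners take in an experiment.

The molecule `[S-:4][N+:7]#[C:2]C1OCCO1` is the nitrile sulfide. C2 is triply bonded to N7, N7 carries the formal positive charge, and S4, bonded to N7, carries the formal negative charge. The one substituent on C2 is a five-membered ring of three carbons and two oxygens, attached through the ring carbon that stands between the two oxygens. That carbon bears one hydrogen, and the other two ring carbons are methylene groups.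

The other molecule, `[O:5]=[CH:1]c1cccc(F)c1`, is an aldehyde. C1 bears one hydrogen and a benzene ring, and it is double-bonded to O5. A fluorine stands on the benzene ring, meta to C1.

C2-C1 forms between the nitrile carbon and the carbonyl carbon. S4-O5 forms between the sulfur end of the nitrile sulfide and the carbonyl oxygen. C1-O5 drops to a single bond. C2-N7 is a double bond in the product, `Fc1cccc([C@@H:1]2[O:5][S:4][N:7]=[C:2]2C2OCCO2)c1`, which carries no formal charges. Its new five-membered ring runs C1, C2, N7, S4, O5. C1 now bears four different groups and is drawn with one fixed configuration.

The structures are the gas-phase ones throughout, and a solvent model is laid on them in single-point calculations; every barrier here is an electronic energy at B3LYP-D3(BJ)/def2-SVP; every barrier is taken from the separated molecules. For this step the calculation gives a barrier of 11.3 kcal/mol in the gas phase and of 14.0 kcal/mol in a conductor-like polarizable continuum model of acetonitrile; the shift with the change of medium is +2.7 kcal/mol. Taking the 52 counted steps of the class together, the shifts centre on a median of +3.8 kcal/mol, with eight of ten inside +2.1 kcal/mol to +5.3 kcal/mol; this step does not belong to those counted and lies within that span; most steps that come with a remark of their own, like the one given above, were kept out of such counts. Should a further step of the class come up, the barrier in the conductor-like model of acetonitrile is estimated as the one in the gas phase plus 3.8 kcal/mol; that estimate has a margin of 1.7 kcal/mol (so far does the span reach from its median); that margin is on the change of medium alone. Carried out on this step, the rule gives 11.3 kcal/mol plus 3.8 kcal/mol, that is 15.1 kcal/mol, beside 14.0 kcal/mol computed in the conductor-like model of acetonitrile; the two lie 1.1 kcal/mol apart, inside the margin; had nothing been added, 2.7 kcal/mol would lie between the two.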